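Which bonds have to be made and broken in `COC(=O)C[C:6]1=[N:4][C@@H:5](C)[CH2:3]1>>COC(=O)C[C:6](/[N:4]=[CH:5]\C)=[CH2:3]`? C3-C5 breaks, and no new bond forms between atoms that were apart. C3-C6 rises to a double bond. N4-C5 rises to a double bond. C6-N4 drops to a single bond. As drawn, the reactant holds a four-membered ring of C3, N4, C5 and C6, with the methyl group on C5 and the side chain carrying the ester group on C6, and the product has no ring at all. The step drawn here, read from left to right, is a four-electron ring opening of a 1-azetine.

What has to be known before any energy can be trusted as a number? The first thing is where the structures come from: the saddle point and the minima on both sides were optimised at B3LYP-D3(BJ)/def2-SVP, and each other level here is a single point on those structures. What follows is electronic energy at B3LYP-D3(BJ)/def2-SVP in the gas phase wherever nothing else is named, with each barrier counted from the reactant at its lowest located minimum.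

Two questions follow. How high is the saddle point, and how do the two sides compare? For the first, the calculation finds a 37.9 kcal/mol barrier in electronic energy above the reactant at its lowest located minimum at B3LYP-D3(BJ)/def2-SVP in the gas phase. For the second, it yields a -5.4 kcal/mol reaction energy in electronic energy between the separate, relaxed molecules of the two sides at B3LYP-D3(BJ)/def2-SVP in the gas phase.

Is either number tied to its level? The next level to ask keeps the basis set of the optimisation. On the saddle point, it gives a 41.6 kcal/mol barrier in electronic energy above the reactant at its lowest located minimum at PBE0-D3(BJ)/def2-SVP//B3LYP-D3(BJ)/def2-SVP in the gas phase. Does the sign of the reaction energy stay put? This level has a 0.1 kcal/mol reaction energy in electronic energy between the separate, relaxed molecules of the two sides at PBE0-D3(BJ)/def2-SVP//B3LYP-D3(BJ)/def2-SVP in the gas phase. Set against the geometry's own level, in electronic energy in the gas phase, the change from B3LYP-D3(BJ)/def2-SVP to PBE0-D3(BJ)/def2-SVP//B3LYP-D3(BJ)/def2-SVP raises the barrier, counted from the reactant at its lowest located minimum, by 3.7 kcal/mol.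

One test remains, with a different functional and a different basis set at once. What stands there for the saddle point? The answer is a 43.1 kcal/mol barrier in electronic energy above the reactant at its lowest located minimum at ωB97X-D/def2-TZVP//B3LYP-D3(BJ)/def2-SVP in the gas phase. And for the two sides? Here the calculation arrives at a -0.9 kcal/mol reaction energy in electronic energy between the separate, relaxed molecules of the two sides at ωB97X-D/def2-TZVP//B3LYP-D3(BJ)/def2-SVP in the gas phase. How large is the shift this time? In electronic energy in the gas phase, the change from B3LYP-D3(BJ)/def2-SVP to ωB97X-D/def2-TZVP//B3LYP-D3(BJ)/def2-SVP raises the barrier, counted from the reactant at its lowest located minimum, by 5.2 kcal/mol.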